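What barrier and what transition state belong to the step `CC(C)[S:4][O:9][CH2:2][C:3]#[C:8]C1OCCO1>>CC(C)[S@:4](=[O:9])[C:8](C1OCCO1)=[C:3]=[CH2:2]`?

The forecaster pictured a single shift through a cyclic array of the five atoms S4, O9, C2, C3 and C8. As drawn, from left to right, this step is a [2,3]-sigmatropic rearrangement of a propargylic sulfenate to an allenyl sulfoxide.

The structures can be read directly. On the left, S4 carries the isopropyl group and is bonded to O9, and O9 is bonded to the methylene carbon C2. C2 is joined to C3, a triple bond joins C3 to C8, and C8 carries the dioxolane ring. On the right, S4 is bonded to C8 and to O9, and the chain C8, C3 and C2 is an allene. As drawn, C8-S4 forms and C2-O9 breaks. C3-C2 rises to a double bond, O9-S4 rises to a double bond, and the triple bond C8-C3 drops to a double bond.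

The forecaster reasoned that the lone pairs on S4 were well suited to attack C8. It argued that bond breaking and bond forming in one array should make the shift facile. The forecaster expected the triple bond to slide into the cumulated double bonds of the allene. The forecaster reasoned that the sulfoxide should be much more stable than the sulfenate. The isopropyl group should help the attack on C8 a little, and the dioxolane ring should lower the barrier a bit. The forecaster judged that a compact, well organized array should add little to the barrier. The forecaster expected a strongly exothermic step to pass through an early transition state. C2-O9 should be only moderately stretched there, and C8-S4 should still be long.

Now the calculation, beginning with the carbon-oxygen bond that breaks. The optimised structures have C2-O9 measuring 1.43 Å at the reactant end of the path and C2-O9 measuring 1.86 Å at the transition state. The forecast of 1.95 Å for C2-O9 turned out 0.09 Å too long, which counts as a hit.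

The carbon-sulfur bond that forms comes next. Here the calculation has C8-S4 measuring 1.85 Å at the product end of the path and C8-S4 measuring 2.22 Å at the transition state. The forecast of 2.45 Å for C8-S4 turned out 0.23 Å too long.

Lengths give one measure of the transition state, and bond orders give another. By bond order is meant the Wiberg bond order in the IAO basis, by charge the IAO charge, at B3LYP-D3(BJ)/def2-SVP. The saddle point carries a bond order of 0.46 for C8-S4 at the transition state and a bond order of 0.50 for C2-O9. The carbon chain and the sulfur-oxygen link show a bond order of 1.41 for C3-C2, a bond order of 2.25 for C8-C3 and a bond order of 1.11 for O9-S4. Along the path the bonds change in one stage. C8-S4 has covered 57% of the way to its product bond order at the transition state, and C2-O9 has covered 48% of the way to its product bond order. On average the two forming and breaking bonds stand at 53% of their change in bond order, with a synchronicity of 0.92 at the transition state. The blind forecast that the transition state would be early does not hold: this is a central transition state.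

The charges on the reacting atoms are the next question. For the sulfur atom, the computed values are 0.29 e on S4 at the reactant end of the path and 0.68 e on S4 at the transition state. The oxygen atom bonded to it has -0.49 e on O9 at the reactant end of the path and -0.65 e on O9 at the transition state. The carbon that receives sulfur has -0.08 e on C8 at the reactant end of the path and -0.14 e on C8 at the transition state. The methylene carbon has -0.05 e on C2 at the reactant end of the path and -0.13 e on C2 at the transition state.

What remains is the energy of the step. Unless the sentence names something else, read every energy as electronic energy at ωB97M-V/def2-TZVP on geometries from B3LYP-D3(BJ)/def2-SVP in the gas phase and every barrier as measured from the minimum at the reactant end of the path. The overall balance of the step is a reaction energy of -1.0 kcal/mol in electronic energy between the minima at the two ends of the path at ωB97M-V/def2-TZVP//B3LYP-D3(BJ)/def2-SVP in the gas phase. At this level the step is less exothermic than the forecaster expected. For the climb to the saddle point, the calculation gives a barrier that comes to 21.3 kcal/mol in electronic energy above the minimum at the reactant end of the path at ωB97M-V/def2-TZVP//B3LYP-D3(BJ)/def2-SVP in the gas phase. The blind forecast of 16.0 kcal/mol for the barrier in electronic energy above the minimum at the reactant end of the path at ωB97M-V/def2-TZVP//B3LYP-D3(BJ)/def2-SVP in the gas phase turned out 5.3 kcal/mol too low.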